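Which bonds have to be made and which have to go in `C[CH:5]=[C:7]=O.COC(C[CH:4]=[O:9])OC>>COC(C[C@@H:4]1[C@H:5](C)[C:7](=O)[O:9]1)OC`?

As drawn, from left to right, this step is a [2+2] cycloaddition of a ketene with a carbonyl compound to a beta-lactone.

Two new bonds have to be made. C5-C4 forms between the methyl-bearing carbon of the ketene and the carbonyl carbon of the aldehyde. C7-O9 forms between the central carbon of the ketene and the aldehyde oxygen. Along the way, C5-C7 drops to a single bond, and C4-O9 drops to a single bond. The carbon-carbon double bond of the ketene and the carbon-oxygen double bond of the aldehyde are gone on the right, and no bond breaks outright in the drawing.

The left side holds two separate molecules. In the ketene, C5 carries a methyl group and a hydrogen, and C7 carries the terminal oxygen. In the aldehyde, C4 carries a hydrogen and a methylene group, and that methylene leads on to a carbon with two methoxy groups.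

The right side holds one molecule, and that molecule has a four-membered ring. Its ring runs through C4, C5, C7 and O9. C7 is now a carbonyl carbon, with its oxygen outside the ring. C4 and C5 are stereocentres in the product, each drawn with a defined configuration.

A reaction energy here is the product side's energy less the reactant side's, taken between the separate, relaxed molecules of the two sides; in this class two molecules become one; energies, geometries and harmonic frequencies alike come from B3LYP-D3(BJ)/def2-SVP, gas phase; 298.15 K, every species an ideal gas at 1 atm. In electronic energy the reaction energy is -34.7 kcal/mol, in free energy -16.5 kcal/mol: this step's correction comes to +18.2 kcal/mol. +14.2 kcal/mol is the entropy term by itself: two freely moving molecules have become one, which trades translation and rotation for vibration; zero-point energy and thermal enthalpy make up the other +4.0 kcal/mol of the correction. Taking every class together, over 22,021 computed steps in which two molecules become one, none larger than 28 non-hydrogen atoms, the corrections have their median at +18.1 kcal/mol; +16.1 kcal/mol to +19.7 kcal/mol holds four in five; a step of an unknown class can go by this: add 18.1 kcal/mol to its electronic reaction energy, give or take 2.0 kcal/mol. That count is mostly of cycloadditions, though, and a whole class of any kind can lie outside its margin, often at about 15 kcal/mol. Narrowed to this class (383 counted steps) the median correction is +18.2 kcal/mol and four in five fall between +17.1 kcal/mol and +19.0 kcal/mol; this step lies inside that range. For a further step of the class: add 18.2 kcal/mol to its electronic reaction energy to obtain the one in free energy; margin 1.1 kcal/mol, that range's farthest reach from its median; such a margin covers the correction alone and says nothing of how accurate either reaction energy is. Worked on this step, the rule by the count of molecules gives -16.6 kcal/mol; computed: -16.5 kcal/mol; 0.1 kcal/mol apart, inside the count's margin of 2.0 kcal/mol. With the class's median, -34.7 kcal/mol plus 18.2 kcal/mol, the estimate for this step, -16.5 kcal/mol, meets the computed value to the tenth; on this step the class's rule is the closer of the two.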